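`N#CC[N+:6]([B-:9](F)(F)[CH2:2][CH:7]=[CH2:4])=[CH2:3]`

Look at the ring of six atoms in which the bonds change: B9, C2, C7, C4, C3 and N6, in the reaction as drawn, `N#CC[N+:6]([B-:9](F)(F)[CH2:2][CH:7]=[CH2:4])=[CH2:3]>>N#CC[N:6]([B:9](F)F)[CH2:3][CH2:4][CH:7]=[CH2:2]`. As drawn, from left to right, this step is a transfer of the allyl group from boron to the imine carbon within the adduct of an allylborane with an imine, over a ring of six, giving an aminoborane. What do you have on the left? You have one molecule, the adduct, with a formal plus charge on N6 and a formal minus charge on B9. N6 carries a cyanomethyl group and is double-bonded to C3, a methylene end. B9 carries two fluorines and holds the allyl group through C2. The double bond of that group is C7-C4, with C4 as its methylene end. And on the right? You again have one molecule, the aminoborane, now with no formal charges and with a chain of four carbons on N6, running C3, C4, C7, C2. Which bond is new? C4-C3 forms, between the methylene end of the allyl group and the imine carbon. Which bond is gone? C2-B9 breaks, and the allyl group loses its link to boron. What becomes of the double bonds as drawn? C4-C7 drops to a single bond, C7-C2 rises to a double bond, and N6-C3 drops to a single bond. The methylene end of the new chain is C2, the carbon that held boron on the left. The two reaction energies told here are taken between the reactant and the product, each at its lowest located minimum, as the product side's energy less the reactant side's; the level is B3LYP-D3(BJ)/def2-SVP in the gas phase, for geometries and harmonic frequencies too; in this class one molecule becomes another. A correction of +2.3 kcal/mol leads from this step's reaction energy of -28.2 kcal/mol in electronic energy to -25.9 kcal/mol with zero-point energy. The correction is a change in zero-point energy, the energy that every vibration keeps even at absolute zero: no molecule is gained or lost here, so the correction reflects stiffer or softer vibrations, not more or fewer of them. Over 17,607 computed steps of every class in which one molecule becomes another (up to 26 non-hydrogen atoms), 0.0 kcal/mol is the median correction, and from -0.9 kcal/mol to +1.9 kcal/mol lie four in five; for any such step of a class not counted here the rule by the count of molecules lets the electronic reaction energy stand as the estimate; margin 1.9 kcal/mol. Taken by itself, this class has 192 counted steps with a median correction of +1.8 kcal/mol, and +1.5 kcal/mol to +2.1 kcal/mol holds four in five; this step lies over that range. On a further step of the class the estimate of the reaction energy with zero-point energy is its electronic reaction energy plus 1.8 kcal/mol, with a margin of 0.3 kcal/mol, and at least four in five of the counted corrections lie that near the median; the two margins come from how far the corrections scatter; the error of the level itself is in neither. Here the rule by the count of molecules leaves -28.2 kcal/mol as it stands, and the calculation gives -25.9 kcal/mol: a gap of 2.3 kcal/mol, outside that rule's margin of 1.9 kcal/mol. By the class's rule the estimate is -28.2 kcal/mol plus 1.8 kcal/mol, or -26.4 kcal/mol: a gap of 0.5 kcal/mol to the computed -25.9 kcal/mol, outside that rule's margin of 0.3 kcal/mol; of the two the class's rule lands nearer.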